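`C[N:7](CN)[O:4][CH3:1]`

A: Two bonds are at stake. C1-N7 forms and C1-O4 breaks. The reactant is `C[N:7](CN)[O:4][CH3:1]`, with the methyl carbon C1 on O4 and O4 on N7. The product is `C[N+:7](CN)([O-:4])[CH3:1]`.

B: So the methyl group leaves the oxygen atom for the neighbouring nitrogen atom. What stays in place?

A: The link between O4 and N7 is drawn on both sides of the arrow, and so are the other methyl group and the aminomethyl group on N7. In the product N7 carries four substituents and a formal positive charge, and O4 a formal negative one.

B: One saddle point, then, with a minimum on either side of it. At which level were these structures found?

A: At B3LYP-D3(BJ)/def2-SVP, in the gas phase. Every other level is a single point on those structures.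

B: Then two things are open. How high is the barrier, and how much does the number depend on the level that is named with it?

A: A convention comes ahead of any energy: unless something else is named, an energy here is an electronic energy at B3LYP-D3(BJ)/def2-SVP in the gas phase, and a barrier is counted from the minimum at the reactant end of the path.

B: Give me the shift, and keep the barriers themselves for the end. What does the step to the other functional with the triple-zeta basis set do?

A: By the calculation, in electronic energy in the gas phase, the change from B3LYP-D3(BJ)/def2-SVP to ωB97M-V/def2-TZVP//B3LYP-D3(BJ)/def2-SVP lowers the barrier, counted from the minimum at the reactant end of the path, by 1.3 kcal/mol.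

B: And the barriers themselves, level by level?

A: For the methyl migration from O4 to N7, keeping the structures of the saddle point and of the minima on both sides as B3LYP-D3(BJ)/def2-SVP gave them, the barrier in electronic energy above the minimum at the reactant end of the path in the gas phase is 72.6 kcal/mol at B3LYP-D3(BJ)/def2-SVP, 73.7 kcal/mol at B3LYP/def2-SVP and 71.4 kcal/mol at ωB97M-V/def2-TZVP.

B: What about the energy of the product minimum against the reactant minimum, taken in the same order of levels?

A: At the level of the geometry the computed result is a reaction energy of 12.8 kcal/mol in electronic energy between the minima at the two ends of the path at B3LYP-D3(BJ)/def2-SVP in the gas phase.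

B: And the two single points?

A: The one comes out as a reaction energy of 14.8 kcal/mol in electronic energy between the minima at the two ends of the path at B3LYP/def2-SVP//B3LYP-D3(BJ)/def2-SVP in the gas phase, and the other as a reaction energy of 8.6 kcal/mol in electronic energy between the minima at the two ends of the path at ωB97M-V/def2-TZVP//B3LYP-D3(BJ)/def2-SVP in the gas phase.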